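How far along its path does the saddle point of this step lie, how does that position go with the reaction energy, and does the step go with its class?

The groups on the atoms that react can be read off `COCc1cccc([C:2]2=[CH:4][C:8](=[O:10])[C:7](=[O:5])[O:6]2)c1`. C2 carries a benzene ring, and that benzene ring bears a methoxymethyl group meta to C2. C2 is also bonded to the ring oxygen O6 and, by a double bond, to C4. C4 carries one hydrogen and stands next to the ketone carbonyl at C8, whose oxygen is O10. C7 carries O5 as a carbonyl oxygen and is bonded to both O6 and C8, so it is the ester carbonyl carbon of the ring, directly beside the ketone carbonyl. The five ring atoms are C2, C4, C8, C7 and O6.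

The whole reaction as drawn is `COCc1cccc([C:2]2=[CH:4][C:8](=[O:10])[C:7](=[O:5])[O:6]2)c1>>COCc1cccc([C:2]([CH:4]=[C:8]=[O:10])=[O:6])c1.[C-:7]#[O+:5]`. The step drawn here, read from left to right, is a loss of carbon monoxide from a furan-2,3-dione to an alpha-oxoketene.

One molecule goes in and two come out. Two bonds break, and both are at C7: O6-C7 and C7-C8. No new bond forms between atoms that were unconnected. C7 leaves the ring with O5 attached, and this pair is the carbon monoxide `[C-:7]#[O+:5]`, drawn with a negative charge on C7 and a positive charge on O5. C7-O5 rises from the double bond of the ring carbonyl to a triple bond. What remains is the open chain `COCc1cccc([C:2](=[O:6])[CH:4]=[C:8]=[O:10])c1`. O6 stays on C2, and O6-C2 rises to a double bond, which makes C2 a ketone carbon that still carries the benzene ring. C4-C2 drops to a single bond. C8-C4 rises to a double bond. C4 keeps its hydrogen and now links the ketone carbon C2 to C8. C8 keeps O10 and, as drawn, has double bonds to both C4 and O10, which is the ketene unit of the product. The benzene ring and its methoxymethyl group pass through the step as drawn, with no bond of theirs changing.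

How far a bond has come means the share that it has made of its change in Wiberg bond order between the path's two ends; energies are electronic, at B3LYP-D3(BJ)/def2-SVP, in the gas phase, counted from the minimum at the reactant end of the path. 28.5 kcal/mol up to the saddle point, +19.3 kcal/mol from end to end of the path. The saddle point has O6-C7 at 2.07 Å (bond order 0.25) and C7-C8 at 2.08 Å (bond order 0.35). At the saddle point the two breaking bonds have come 68% of their way on the mean; its class, 158 steps computed alike, has a median of 69%, with eight of ten from 65% to 74%: this step lies inside that span. Up to a reaction energy of +18.8 kcal/mol, their median, these steps make up the less uphill half, with saddle points at a median of 67%; the other half at 72%: in this class the bonds have come less far at the saddle points of the less uphill steps; this step is of the more uphill half. Its class beside two others computed alike, in the order of their median reaction energies; each gives that median and the median of how far the bonds have come at the saddle points: a 1,3-dipolar cycloaddition of a sulfine (a thiocarbonyl oxide) to an alkyne, 405 steps: -57.5 kcal/mol, 30%; a 1,3-dipolar cycloaddition of a sulfine (a thiocarbonyl oxide) to an alkene, 299 steps: -30.6 kcal/mol, 37%; this step's class, 158 steps: +18.8 kcal/mol, 69%. Over the steps of this step's class the bond in O6-C7's place is the further along at the saddle point in 78 of every 100, the one in C7-C8's place in 0; in 22 the two are level or no call can be made; in this step O6-C7 is the further along. A next step of this step's class has 5 points to allow for around the class's median: eight of ten or more of its steps keep within that; less far the less uphill that next step is. At the more reliable ωB97M-V/def2-TZVP the median reaction energy for the 1,3-dipolar cycloaddition of a sulfine to an alkyne would be about -50 kcal/mol in place of -57.5 kcal/mol. At ωB97M-V/def2-TZVP the median reaction energy for the 1,3-dipolar cycloaddition of a sulfine to an alkene would be about -27 kcal/mol in place of -30.6 kcal/mol.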